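`[CH:3]#[N+:7][NH-:1].C[C:5](CO)=[CH2:4]`

At the saddle point the reacting atoms form a ring of five, C3, N7, N1, C4 and C5, and every bond that changes in this step belongs to it: `[CH:3]#[N+:7][NH-:1].C[C:5](CO)=[CH2:4]>>C[C@:5]1(CO)[CH:3]=[N:7][NH:1][CH2:4]1`. Note to self: walk round it from the drawing.

Take the three-atom partner, `[CH:3]#[N+:7][NH-:1]`. C3 carries one hydrogen and a triple bond to N7. N7 bears the formal plus. N1 bears the formal minus and one hydrogen. That makes a chain of three heavy atoms with C3 and N1 at its two ends. The other partner, `C[C:5](CO)=[CH2:4]`, is an alkene. C4 is its methylene end, and C5 is the inner carbon, which carries a methyl group and a hydroxymethyl group. Neither group enters the ring, and the oxygen stays outside with its hydrogen.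

Now pair the ends as drawn: C3 meets C5, and N1 meets C4. Two bonds form in the same step, C3-C5 and N1-C4. C3-N7 drops to a double bond, and C5-C4 drops to a single bond. N7-N1 is drawn single on both sides.

Read the product, `C[C@:5]1(CO)[CH:3]=[N:7][NH:1][CH2:4]1`, round its ring. C3 has a double bond to N7, N7 a single bond to N1, N1 a hydrogen and a new bond to C4, C4 two hydrogens and a bond to C5, and C5 closes back to C3. This is a five-membered ring with no formal charges left. No hydrogen changes its atom anywhere in the drawing. C5 ends with four different neighbours, namely the methyl group, the hydroxymethyl group, C3 and C4, and the drawn product gives it one configuration.

No structure was relaxed in a solvent: each number there rests on single points at the gas-phase geometries and is set against the gas phase; energies are electronic, at B3LYP-D3(BJ)/def2-SVP, the barrier counted from the complex of the two partners; 0.5 kcal/mol or less counts as about the same. The calculation gives the step a barrier of 12.3 kcal/mol in the gas phase. In acetonitrile the conductor-like model raises the barrier by 0.9 kcal/mol and SMD raises it by 0.3 kcal/mol: the second counts as about the same as in the gas phase. The methyl group and the hydroxymethyl group stay on C5 in the product. In toluene the conductor-like model raises the barrier by 0.5 kcal/mol and SMD lowers it by 0.1 kcal/mol: both count as about the same as in the gas phase. Between the two solvents in the conductor-like model the barrier differs by 0.4 kcal/mol, which counts as about the same. The charges are IAO charges. The labelled atoms are C3, N7 and N1 of the three-atom partner and C4 and C5 of the alkene: C3-C5 and N1-C4 form, C3-N7 drops to a double bond, and C5-C4 drops to a single bond. Signs aside, the labelled atoms bear 0.26 e less charge at the transition state than at the reactant end of the path. Take 100 steps computed alike whose labelled atoms bear over 0.10 e less charge, signs aside, at the transition state: acetonitrile in the conductor-like model lowers the barrier in 31 of them, leaves it about the same in 36 and raises it in 33; this step is among the 33 with the higher barrier; in SMD acetonitrile leaves this step's barrier about the same.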